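Study note on one step: `[CH2:9]=[CH2:5].C[C:7](C)([CH:3]=O)[CH3:8]>>C[C:7](C)=[CH2:8].O=[CH:3][CH2:5][CH3:9]`.

On sight the forecaster pictured a six-centre exchange, with a saturated carbon-carbon bond in the part played by the double bond of an ene reaction. The forecaster reasoned that one motion would carry the change around the cycle H8, C8, C7, C3, C5, C9. It reasoned that nothing polar or radical would support so neutral a saddle point. It expected the cost to come from a strong carbon-carbon single bond breaking in the same motion as a carbon-hydrogen bond. The barrier should sit in the range of thermal retro-ene reactions of hydrocarbons. The forecaster judged that the aldehyde at C3 would ease the new bond to C5 and that a weakened C7-C3 bond would help as well. The forecaster argued that the step would trade each broken bond for one of the same type, so it should sit close to thermoneutral. It expected a central transition state from that balance. C7-C3 should be strongly stretched there, and the hydrogen should sit roughly midway in its flight between C8 and C9.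

Back to the drawn structures. Partner A is `C[C:7](C)([CH3:8])[CH:3]=O`, which bears H8, C3, C7 and C8, and partner B is `[CH2:9]=[CH2:5]`, which bears C5 and C9. C7 carries two methyl groups, the aldehyde carbon C3 and C8, the methyl carbon that gives up H8. Two bonds form, H8-C9 and C3-C5, and two break, C8-H8 and C7-C3. C7-C8 rises to a double bond, and C5-C9 drops to a single bond.

First, what kind of point the saddle is. The optimised structure has a single imaginary frequency of 960i cm-1, and the path has a single stage. Next, the motion of the ring atoms. H8-C9 makes up 51% of the stretching of the four forming and breaking bonds in the imaginary mode, and C8-H8 makes up 42% of the stretching of the four forming and breaking bonds in the imaginary mode. C3-C5 makes up 3% of the stretching of the four forming and breaking bonds in the imaginary mode, and C7-C3 makes up 4% of the stretching of the four forming and breaking bonds in the imaginary mode.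

How high is the climb? Energies are given in electronic energy at ωB97M-V/def2-TZVP//B3LYP-D3(BJ)/def2-SVP in the gas phase, unless something else is named, and a barrier is counted from the separated molecules. On the geometries optimised at B3LYP-D3(BJ)/def2-SVP, the saddle point's and those of the minima on both sides, the barrier in electronic energy above the separated molecules in the gas phase comes to 57.5 kcal/mol at B3LYP-D3(BJ)/def2-SVP, 64.0 kcal/mol at M06-2X/def2-TZVP and 65.5 kcal/mol at ωB97M-V/def2-TZVP; the blind forecast of 58.0 kcal/mol for the barrier in electronic energy above the separated molecules at ωB97M-V/def2-TZVP//B3LYP-D3(BJ)/def2-SVP in the gas phase was 7.5 kcal/mol too low. For the step as a whole, the calculation has a reaction energy in electronic energy between the separate, relaxed molecules of the two sides at ωB97M-V/def2-TZVP//B3LYP-D3(BJ)/def2-SVP in the gas phase that comes to -3.6 kcal/mol. At this level the step lies somewhat downhill of the forecaster's guess that it would be close to thermoneutral.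

Where does the cost land? The electronic distortion energy of partner A at B3LYP-D3(BJ)/def2-SVP in the gas phase, 51.6 kcal/mol, is larger than that of partner B, 29.9 kcal/mol. Set against that stands an electronic interaction energy of -24.0 kcal/mol between the two distorted partners at the transition state at B3LYP-D3(BJ)/def2-SVP in the gas phase.

On to the frontier orbitals. Partner A brings the HOMO of partner A at -6.9 eV at B3LYP-D3(BJ)/def2-SVP and the LUMO of partner A at -0.7 eV at B3LYP-D3(BJ)/def2-SVP. Partner B brings the HOMO of partner B at -7.5 eV at B3LYP-D3(BJ)/def2-SVP and the LUMO of partner B at 0.1 eV at B3LYP-D3(BJ)/def2-SVP. The gap from the HOMO of partner B to the LUMO of partner A at B3LYP-D3(BJ)/def2-SVP, 6.8 eV, is smaller than the gap from the HOMO of partner A to the LUMO of partner B at B3LYP-D3(BJ)/def2-SVP, 7.1 eV.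

Then the flow of charge between the two molecules. The charges are IAO charges and the bond orders are of Wiberg's kind, in the IAO basis, at B3LYP-D3(BJ)/def2-SVP. Across the ring, partner B has given up 0.09 e of charge at the transition state, and partner A has taken up 0.09 e of charge at the transition state.

Now the geometry, bond by bond. For the hydrogen arriving at C9, the path gives H8-C9 at 1.10 Å at the product end of the path and H8-C9 at 1.36 Å at the transition state. The forecast of 1.45 Å for H8-C9 was 0.09 Å too long, which counts as a hit. The carbon-carbon bond that breaks runs from C7-C3 at 1.52 Å at the reactant end of the path to C7-C3 at 1.76 Å at the transition state. On that bond, the forecast of 2.20 Å for C7-C3 was 0.44 Å too long. The other two ring bonds stand at C8-H8 at 1.29 Å and C3-C5 at 1.68 Å.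

The remaining question is how far each bond has come. The bond order of C3-C5 at the transition state, 0.74, is larger than that of H8-C9, 0.43, and the bond order of C7-C3 at the transition state, 0.65, is larger than that of C8-H8, 0.52. The two bonds that change order stand at C7-C8 with a bond order of 1.18 at the transition state and C5-C9 with a bond order of 1.21. C3-C5 has made 74% of its change in bond order, and H8-C9 has made 45% of its change in bond order. C8-H8 has made 46% of its change in bond order, and C7-C3 has made 32% of its change in bond order. Along the path C3-C5 changes before H8-C9, and along the path C7-C3 lags behind C3-C5. The four forming and breaking bonds have made 49% of their change in bond order on average at the transition state, and the calculation has a synchronicity of 0.83 at the transition state. The blind forecast that the transition state would be central holds: the transition state is central.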